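At the reactant end of the path stands `C/[N:3]=[CH:4]/[O:9][c:2]1ccc(-c2ccc([N+](=O)[O-])cc2)cn1`. Its six-membered ring is a pyridine: C2 is a ring carbon bonded directly to the ring nitrogen, and another carbon of that ring carries a nitrophenyl group. C2 bears O9, O9 is bonded to C4, C4 bears one hydrogen and is double-bonded to N3, and N3 carries a methyl group. The step as drawn is `C/[N:3]=[CH:4]/[O:9][c:2]1ccc(-c2ccc([N+](=O)[O-])cc2)cn1>>C[N:3]([CH:4]=[O:9])[c:2]1ccc(-c2ccc([N+](=O)[O-])cc2)cn1`. As drawn, from left to right, this step is a Chapman rearrangement.

Comparing the two sides of the drawing, the pyridine ring changes its point of attachment from O9 to N3: C2-N3 forms and C2-O9 breaks. The link through N3, C4 and O9 stays in place with its bonds redrawn: O9-C4 rises to a double bond and C4-N3 drops to a single bond. On the product side N3 carries three carbons, namely the methyl carbon, C4 and C2, and C4 with O9 makes up a formyl group. The nitrophenyl group and the methyl group keep their places in the drawing. What the drawing leaves open is the position of the transition state on the path and the timing of the two bonds.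

For what follows, the level is B3LYP-D3(BJ)/def2-SVP in the gas phase, the energies are given in electronic energy and a barrier is counted from the minimum at the reactant end of the path, unless something else is named. The bond orders are of Wiberg's kind, in the IAO basis.

Taking C2 with its two partners N3 and O9, 3% of the way along the stretch of the path in which the bonds change, the electronic energy at B3LYP-D3(BJ)/def2-SVP in the gas phase lies 19.5 kcal/mol above the minimum at the reactant end of the path; C2-N3 measures 2.21 Å (bond order 0.07), C2-O9 measures 1.42 Å (0.91). How high is the climb to the saddle point? The path's own barrier comes out as a 37.1 kcal/mol barrier in electronic energy above the minimum at the reactant end of the path at B3LYP-D3(BJ)/def2-SVP in the gas phase. Beside it stands a 38.8 kcal/mol barrier in electronic energy above the minimum at the reactant end of the path at ωB97M-V/def2-TZVP//B3LYP-D3(BJ)/def2-SVP in the gas phase.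

Where on the stretch does that saddle point lie? The transition state lies at 32% of the stretch of the path in which the bonds change. The two forming and breaking bonds have made 44% of their change in bond order at the transition state, on average: by that measure (under 40% early, over 60% late) it is central; where it lies on the way, in per cent of the stretch, is another measure. What do C2-N3 and C2-O9 measure at that position? 32% of the way along the stretch of the path in which the bonds change, the electronic energy at B3LYP-D3(BJ)/def2-SVP in the gas phase lies 37.1 kcal/mol above the minimum at the reactant end of the path; C2-N3 measures 1.81 Å (bond order 0.51), C2-O9 measures 1.68 Å (0.58).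

Along the path the bonds change in one stage. Do C2-N3 and C2-O9 change together or one after the other? Along the path C2-N3 and C2-O9 change together. Bond by bond, C2-N3 is half changed at 33% of the stretch of the path in which the bonds change, and C2-O9 is half changed at 36% of that stretch.

Turning again to C2-N3 and C2-O9, 77% of the way along the stretch of the path in which the bonds change, the electronic energy at B3LYP-D3(BJ)/def2-SVP in the gas phase lies 5.3 kcal/mol below the minimum at the reactant end of the path; C2-N3 measures 1.45 Å (bond order 0.95), C2-O9 measures 2.37 Å (0.02). From the point at 77% of that stretch the energy has 20.0 kcal/mol yet to fall to the minimum at the product end of the path. For the whole step the calculation gives a -25.3 kcal/mol reaction energy in electronic energy between the minima at the two ends of the path at B3LYP-D3(BJ)/def2-SVP in the gas phase.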